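`C[CH:2]=[N+:7]=[N-:3].C[C:4]#[C:8]C(F)(F)F`

A methyl group and one hydrogen sit on C2 of `C[CH:2]=[N+:7]=[N-:3]`, a methyl group sits on C4 of `C[C:4]#[C:8]C(F)(F)F` and a trifluoromethyl group sits on C8, and the right-hand side is the single molecule `C[C@H:2]1[N:7]=[N:3][C:8](C(F)(F)F)=[C:4]1C`. The step drawn here, read from left to right, is a 1,3-dipolar cycloaddition of a diazo compound to an alkyne. The left side is two open-chain molecules. In the diazo compound, C2 is doubly bonded to N7, with a formal plus charge on N7 and a formal minus charge on the end nitrogen N3. In the alkyne, the triple bond runs between C4 and C8. Two bonds are new on the right: C2-C4 forms, and N3-C8 forms. No drawn bond breaks outright. C2-N7 drops to a single bond, and the triple bond C4-C8 is drawn as a double bond on the product side. The product carries no formal charges. Its ring has five atoms, in the order C2, N7, N3, C8, C4, with a nitrogen-nitrogen double bond in it. C2 has four different neighbours on this side: hydrogen, its methyl group, N7 and C4, and it is drawn with a defined configuration. C8 has the trifluoromethyl group, N3 and C4 as neighbours, and C4 has its methyl group, C2 and C8. Both levels are run on one set of geometries, from B3LYP-D3(BJ)/def2-SVP; a reaction energy is the difference between the separate, relaxed molecules of the two sides; electronic energies in the gas phase are used throughout. This step's reaction energy reads -57.0 kcal/mol at B3LYP-D3(BJ)/def2-SVP and -51.6 kcal/mol at B3LYP-D3(BJ)/def2-TZVP; that is a shift of +5.4 kcal/mol. Among the 479 steps counted for this class, the median shift is +5.4 kcal/mol and eight of ten fall between +4.5 kcal/mol and +7.5 kcal/mol; this step is among those counted and lies inside that span. Given a further step of the class, the estimate of the reaction energy at B3LYP-D3(BJ)/def2-TZVP is the value at B3LYP-D3(BJ)/def2-SVP plus 5.4 kcal/mol; the margin is 2.1 kcal/mol (how far the span above reaches from its median); the margin tells how well the one level can stand in for the other in this class, not how accurate either is. Worked on this step, -57.0 kcal/mol plus 5.4 kcal/mol makes -51.6 kcal/mol: the value at B3LYP-D3(BJ)/def2-TZVP, to the tenth. B3LYP-D3(BJ)/def2-TZVP puts this step's reaction energy too high: on the same geometries ωB97M-V/def2-TZVP gives -60.2 kcal/mol.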